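In `CC(=O)[N-:7][N+:4](C)=[CH2:2].N#CC[CH:1]=[CH2:3]>>CC(=O)[N:7]1[N:4](C)[CH2:2][CH2:3][C@H:1]1CC#N`, an acetyl group sits on N7, a methyl group sits on N4 and two hydrogens sit on C2, while a cyanomethyl group and one hydrogen sit on C1 and two hydrogens sit on C3. One molecule, `CC(=O)[N-:7][N+:4](C)=[CH2:2]`, is neutral overall and carries separated formal charges: N7 bears the negative charge, N4 bears the positive charge, and N4 is doubly bonded to the methylene carbon C2. N7 and N4 are bonded to each other, so N7, N4 and C2 form a chain of three atoms, and the carbonyl carbon of the acetyl group stands next to N7. The other molecule, `N#CC[CH:1]=[CH2:3]`, has one carbon-carbon double bond, C3-C1, with a terminal methylene carbon at C3. The cyano group stands one carbon away from C1, joined to it through a methylene carbon, and none of its bonds changes in the drawn reaction. The step drawn here, read from left to right, is a 1,3-dipolar cycloaddition of an azomethine imine to an alkene. The azomethine imine offers its two ends, C2 and N7, to the two carbons of the alkene. C2 is joined to the terminal carbon C3, and C2-C3 forms as a new bond. N7 is joined to the substituted carbon C1, and N7-C1 forms as a new bond. Two bonds form in this step. C2-N4 drops to a single bond, and C3-C1 drops to a single bond. The drawn product, `CC(=O)[N:7]1[C@H:1](CC#N)[CH2:3][CH2:2][N:4]1C`, carries no formal charges. Its five-membered ring runs through N7, N4, C2, C3 and C1 and closes at the bond from C1 to N7. In this ring, N7 keeps the acetyl group and N4 keeps the methyl group, C1 keeps the cyanomethyl group and its hydrogen, and C2 and C3 are both methylene carbons. The cyanomethyl group therefore stands on the ring carbon next to the acetylated nitrogen. C1 is drawn with a defined configuration in the product. The saddle point of this step has the endo shape. Energies are electronic, at B3LYP-D3(BJ)/def2-SVP in the gas phase, counted from the complex of the two partners; how far a bond has come means the share made of its change in Wiberg bond order between the path's two ends. 10.6 kcal/mol up to the saddle point, -37.9 kcal/mol from end to end of the path. The saddle point in numbers: C2-C3 2.17 Å (bond order 0.39) and N7-C1 2.30 Å (bond order 0.28). 34%: so far, on the mean, the two forming bonds have come at the saddle point; over 120 steps of the class, computed alike, the median is 31%, and the middle eight tenths run from 27% to 34%: this step lies at the upper edge of that span, within a point of its end. Halved at the median of their reaction energies, -37.5 kcal/mol, these steps show a median of 31% at the saddle points of the more downhill half and of 32% in the other half: within a point of each other: in this class the two halves do not part; this step is of the more downhill half. Three classes, computed alike and ordered by their median reaction energies, each with that median and, behind it, the median of how far the bonds have come at its saddle points: this step's class, 120 steps: -37.5 kcal/mol, 31%; a transfer of two hydrogens from an amine borane to an imine, 36 steps: -19.1 kcal/mol, 38%; a Nazarov cyclisation, 34 steps: -2.8 kcal/mol, 45%. A next step of this step's class has 4 points to allow for around the class's median: eight of ten or more of its steps keep within that.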